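How far along its path does the saddle point of the step `COC(=O)[c:6]1c(=O)o[cH:1][cH:3][cH:9]1.c1cc([CH:4]=[CH2:2])cs1>>COC(=O)[C@:6]12C(=O)O[C@H:1]([CH:3]=[CH:9]1)[C@@H:4](c1ccsc1)[CH2:2]2` lie, and where does that place the step among others of its class?

Two bonds have to be made, C6-C2 and C1-C4, and no bond is broken outright in the step as drawn. The other four bonds that change, C6-C9, C3-C1, C2-C4 and C9-C3, keep their atoms and change in order. The step drawn here, read from left to right, is a Diels-Alder reaction of a 2-pyrone with an alkene.

The pyrone `COC(=O)[c:6]1[cH:9][cH:3][cH:1]oc1=O` has a six-membered ring made of C6, the lactone carbonyl carbon, the ring oxygen, C1, C3 and C9. C6 carries the methyl ester group and is bonded to the lactone carbonyl carbon, which gives it two carbonyl groups directly attached and no hydrogen. C1 carries one hydrogen and is bonded to the ring oxygen. C3 and C9 each carry one hydrogen and no other substituent, and they make up the stretch of the ring between C1 and C6. The alkene `[CH2:2]=[CH:4]c1ccsc1` has C4 and C2 as the two carbons of its double bond. C4 carries one hydrogen and a thiophene ring, joined through the ring carbon one atom removed from sulfur. C2 is the methylene end, with two hydrogens and no substituent.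

The new bonds link the two ends of the four-carbon stretch C6, C9, C3, C1 to the two alkene carbons. C6-C2 joins the ester-bearing carbon to the methylene end, and C1-C4 joins the oxygen-bearing carbon to the thiophene-bearing carbon. C6-C9 drops to a single bond, C3-C1 drops to a single bond, and C2-C4 drops to a single bond. C9-C3 rises to a double bond.

The product `COC(=O)[C@@:6]12[CH:9]=[CH:3][C@@H:1](OC1=O)[C@@H:4](c1ccsc1)[CH2:2]2` is a bridged lactone. C6, C9, C3, C1, C4 and C2 form a six-membered carbocycle, and the lactone carbonyl carbon and the ring oxygen span from C6 to C1 as a two-atom bridge. C6 is now a quaternary carbon, bonded to the ester carbon, the lactone carbonyl carbon, C9 and C2. C1 keeps its hydrogen and its oxygen and is now bonded to C4, which keeps the thiophene ring. C2 is a ring methylene between C4 and C6.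

Counted from the complex of the two partners, the energies are electronic, at B3LYP-D3(BJ)/def2-SVP in the gas phase; how far a bond has come is measured by the share made of its change in Wiberg bond order from end to end of the path. 25.6 kcal/mol up to the saddle point, -12.0 kcal/mol from end to end of the path. The saddle point in numbers: C6-C2 2.17 Å (bond order 0.41) and C1-C4 2.19 Å (bond order 0.39). There the two forming bonds have come 42% of their way on the mean; in its class, 32 steps computed alike, the median is 40% and eight of ten lie between 37% and 42%: this step lies at the upper edge of that span, within a point of its end. Of these steps the half with a reaction energy of -13.6 kcal/mol or under has its saddle points at a median of 40%, the other half at 42%: in this class the bonds have come less far at the saddle points of the more downhill steps; this step is of the less downhill half. Its class beside two others computed alike, in the order of their median reaction energies; each gives that median and the median of how far the bonds have come at the saddle points: 44 steps of the kind a ring closure of an N-acyl nitrile imine to a 1,3,4-oxadiazole: -31.9 kcal/mol, 16%; this step's own class, 32 steps: -13.6 kcal/mol, 40%; 215 steps of the kind a loss of dinitrogen from a 2,5-disubstituted tetrazole to a nitrile imine: +18.9 kcal/mol, 68%. On a next step of this step's class allow for 3 points to either side of the class's median: eight of ten or more of its steps lie within that; less far the more downhill that next step is. This step's reaction energy is better taken from ωB97M-V/def2-TZVP, which on the same geometries gives -21.4 kcal/mol. At ωB97M-V/def2-TZVP the median reaction energy for this step's class would be about -21 kcal/mol in place of -13.6 kcal/mol. At ωB97M-V/def2-TZVP the median reaction energy for the ring closure of an N-acyl nitrile imine to a 1,3,4-oxadiazole would be about -41 kcal/mol in place of -31.9 kcal/mol.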